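`[H]/[N:2]=[CH:4]/NC(C)=O`

As drawn, C4 bears H4 and an amide nitrogen, and its double-bond partner N2 bears a single hydrogen and nothing else: `[H]/[N:2]=[CH:4]/NC(C)=O>>CC(=O)N[C-:4]=[NH2+:2]`. A class here gathers steps in which the same bonds change; in this step a hydrogen-nitrogen bond forms and a carbon-hydrogen bond breaks; its fellow members are steps that start from one molecule, from two public data sets, recomputed here. In the steps of one class the same bonds change and the same ones share an atom; the members have at most 9 non-hydrogen atoms.

The reactant `[H]/[N:2]=[CH:4]/NC(C)=O` is a neutral open chain of six non-hydrogen atoms, with no ring and no formal charge on any atom. At one end stands a methyl group on a carbonyl carbon. That carbonyl carbon is bonded to the amide nitrogen, which keeps a hydrogen of its own and links the carbonyl group to C4. The carbonyl group therefore stands one atom away from C4, with the amide nitrogen between them. At the other end of the chain, C4 and N2 are joined by a double bond, and N2 closes the chain. One molecule goes in, and no second molecule takes part. The hydrogen that changes place is H4, which passes between two directly bonded atoms: C4-H4 breaks and N2-H4 forms. At the saddle point, the reacting atoms N2, C4 and H4 form a ring of three atoms. In the product `CC(=O)N[C-:4]=[NH2+:2]`, N2 bears two hydrogens and a formal positive charge, while C4 bears no hydrogen and a formal negative charge.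

On geometries from B3LYP-D3(BJ)/def2-SVP throughout: electronic energies in the gas phase, with barriers from the minimum at the reactant end of the path. 83.2 kcal/mol at B3LYP/def2-SVP, 83.5 kcal/mol at B3LYP-D3(BJ)/def2-SVP: this step's barrier moves by +0.3 kcal/mol between the two. In its class, 223 steps computed alike, the same change comes to -0.2 kcal/mol in the median and to between -0.6 kcal/mol and +0.2 kcal/mol in eight of ten: this step lies over the upper end of that span. In the median the class hardly moves, by -0.2 kcal/mol: what matters is the allowance; for a next step of this class computed alike, add the class's median to its barrier at B3LYP/def2-SVP and allow 0.4 kcal/mol either way for the barrier at B3LYP-D3(BJ)/def2-SVP: it held in eight of ten or more of these steps. If nothing is added, this step's barrier at B3LYP/def2-SVP is 0.3 kcal/mol off the one at B3LYP-D3(BJ)/def2-SVP; the sum with the median, 83.0 kcal/mol, is 0.5 kcal/mol off, outside the allowance; here the barrier at B3LYP/def2-SVP taken as it is lies nearer than the sum. The 223 steps counted include this step.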